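Read as drawn, the reaction is `O=[C:4]1[O:1][C@H:11]2[CH:6]=[CH:8][C@:2]1(Cl)[CH:9]=[C:3]2c1ccccn1>>O=[C:4]=[O:1].Cl[c:2]1[cH:8][cH:6][cH:11][c:3](-c2ccccn2)[cH:9]1`, and its reactant carries different groups at its two bridgeheads. The bridgehead carbon C2 bears a chlorine atom and is bonded to the carbonyl carbon C4. The other bridgehead, C11, bears a hydrogen atom and is bonded to the ring oxygen O1. C4 and O1 are bonded to each other and make up the ester bridge between C2 and C11, with the carbonyl oxygen on C4. Next to C11 stands C3, which bears a pyridine ring, attached through the carbon beside the ring nitrogen. C9, with its hydrogen atom, links C3 to C2, and C3 and C9 share a double bond. The remaining bridge runs from C2 through C8 and C6 to C11; C6 and C8 each bear a hydrogen atom and share a double bond.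

As drawn, from left to right, this step is a retro-Diels-Alder loss of carbon dioxide from the bicyclic adduct of a 2-pyrone and an alkyne.

Two bonds break in this step, C2-C4 and C11-O1, and both belong to the ester bridge. With both gone, C4 departs with its two oxygen atoms as carbon dioxide, and O1-C4 rises to a double bond. What remains of the bicycle is the second product, a benzene ring with two substituents, a chlorine atom and a pyridine ring. In that ring C2 keeps its chlorine atom and C3 keeps its pyridine ring, with C9 standing between them. C2-C8, C2-C9, C6-C11 and C11-C3, drawn single in the reactant, gain double-bond character. C8-C6 and C9-C3, the two double bonds of the reactant, become bonds of the new benzene ring. No hydrogen atom moves: C6, C8, C9 and C11 each keep theirs, and the pyridine ring is drawn alike on both sides of the arrow. The two breaking bonds differ in kind and in surroundings. C2-C4 is a carbon-carbon bond that joins the chlorine-bearing bridgehead to the carbonyl carbon. C11-O1 is a carbon-oxygen bond that joins the hydrogen-bearing bridgehead, the neighbour of the pyridine-bearing C3, to the ring oxygen.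

At B3LYP-D3(BJ)/def2-SVP in the gas phase: electronic energies, counted from the minimum at the reactant end of the path; a bond's progress is the share made of its change in Wiberg bond order between the path's two ends. This step's barrier is 13.9 kcal/mol and its reaction energy -57.6 kcal/mol. The saddle point has C2-C4 at 1.83 Å (bond order 0.56) and C11-O1 at 1.86 Å (bond order 0.49). There the two breaking bonds have come 40% of their way on the mean; in its class, 372 steps computed alike, the median is 39% and eight of ten lie between 36% and 41%: this step lies at the upper edge of that span, within a point of its end. Cut in two at their median reaction energy, -53.4 kcal/mol, these steps stand so: the more downhill half has its saddle points at a median of 39%, the other half at 39%: within a point of each other: in this class the two halves do not part; this step is of the more downhill half. Three classes computed alike, in the order of their median reaction energies, each with that median and with the median of how far the bonds have come at its saddle points: this step's class, 372 steps: -53.4 kcal/mol, 39%; a propargyl Claisen-type [3,3]-sigmatropic rearrangement to an allene, 206 steps: -23.6 kcal/mol, 39%; a loss of carbon dioxide from a 1,3,4-oxadiazol-2(3H)-one to a nitrile imine, 98 steps: +38.4 kcal/mol, 69%. Over the steps of this step's class the bond in C2-C4's place is the further along at the saddle point in 0 of every 100, the one in C11-O1's place in 83; in 17 the two are level or no call can be made; for this step no call can be made. On a next step of this step's class allow for 3 points to either side of the class's median: eight of ten or more of its steps lie within that.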